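Two bonds have to be made and one broken in `C[Si](C)(C)[C:9]#[CH:4].C1CO[BH:7]O1>>C[Si](C)(C)/[CH:9]=[CH:4]/[B:7]1OCCO1`: C4-B7 and C9-H7 form, and B7-H7 breaks. C4 is the alkyne carbon that carries its own hydrogen, and C9 is the alkyne carbon that carries the silicon with its three methyl groups. C4-C9 is drawn triple on the left and double on the right. The borane is a five-membered ring of boron, two oxygens and two methylene carbons. B7 is its boron, and H7 is the one hydrogen on it. On the right, B7 is bonded to C4, the former H7 to C9, and C4 keeps its own hydrogen. Each alkyne carbon takes on one new bond, and B7 trades H7 for C4, so boron has three bonds on both sides.

The step drawn here, read from left to right, is a hydroboration of an alkyne by a free monomeric borane, boron and hydrogen adding to one side over four centres.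

The path is read from the reactant end to the product end, with C4-B7, C9-H7 and B7-H7 in view. Two conventions go with that reading. Here the level is B3LYP-D3(BJ)/def2-SVP in the gas phase, energies are told in electronic energy and a barrier is measured from the complex of the two partners, save where something else is named. By bond order is meant the Wiberg bond order in the IAO basis, by charge the IAO charge.

What are the distances and bond orders of C4-B7, C9-H7 and B7-H7 at the opening of the stretch in which they change? The point at 2% of the stretch of the path in which the bonds change has an electronic energy at B3LYP-D3(BJ)/def2-SVP in the gas phase of 20.2 kcal/mol above the complex of the two partners, with 2.37 Å for C4-B7 (bond order 0.13), 2.37 Å for C9-H7 (0.00), 1.20 Å for B7-H7 (0.93).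

Where does the transition state lie? The transition state lies at 44% of the stretch of the path in which the bonds change. The path runs in one stage.

How high is the barrier at that saddle point? The climb comes out as a barrier of 40.3 kcal/mol in electronic energy above the complex of the two partners at B3LYP-D3(BJ)/def2-SVP in the gas phase. Beside that figure stands a barrier of 40.0 kcal/mol in electronic energy above the complex of the two partners at ωB97M-V/def2-TZVP//B3LYP-D3(BJ)/def2-SVP in the gas phase.

The bonds in question are still C4-B7, C9-H7 and B7-H7. How far have the bond changes come at the transition state? Judged by how far the bond changes have come at the transition state, 37% on average (under 40% early, over 60% late), the transition state is early; the per cent of the stretch says where it lies on the way, which is another measure.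

H7 leaves B7 for C9 in the drawn reaction. What has become of C9-H7 and B7-H7 at the close of the stretch? The point at 97% of the stretch of the path in which the bonds change has an electronic energy at B3LYP-D3(BJ)/def2-SVP in the gas phase of 5.2 kcal/mol below the complex of the two partners, with 1.53 Å for C4-B7 (bond order 0.96), 1.11 Å for C9-H7 (0.88), 1.97 Å for B7-H7 (0.05).

The point at 97% of that stretch is not the path's end: its energy stands 31.9 kcal/mol above the minimum at the product end of the path. The calculation gives a reaction energy of -37.1 kcal/mol in electronic energy between the minima at the two ends of the path at B3LYP-D3(BJ)/def2-SVP in the gas phase.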